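`Fc1ccccc1[C:1]#[N+:3][S-:8].CS[C:6]#[C:4]C>>CS[c:6]1[c:1](-c2ccccc2F)[n:3][s:8][c:4]1C`

`Fc1ccccc1[C:1]#[N+:3][S-:8].C[C:4]#[C:6]CO>>C[c:4]1[s:8][n:3][c:1](-c2ccccc2F)[c:6]1CO`

Each of the two reactions drawn here, read from left to right, is a 1,3-dipolar cycloaddition of a nitrile sulfide to an alkyne.

The nitrile sulfide is the same in both reactions: a chain of C1, N3 and S8, with a triple bond C1-N3, a formal positive charge on N3, a formal negative charge on S8 and an ortho-fluorophenyl ring on C1. The alkyne also has one end in common, a methyl group on C4; its other carbon is C6. In both members two bonds form, C1-C6 and S8-C4, and no bond breaks. The triple bonds C1-N3 and C6-C4 of the reactants are drawn as ring bonds in the products. The one group that is changed is the group on C6, an atom that takes part in the new bond C1-C6. In the methylthio member, C6 carries a methylthio group, attached through its sulfur atom. In the hydroxymethyl member, C6 carries a hydroxymethyl group, attached through its methylene carbon, which bears the hydroxyl group. Each product is an isothiazole, a five-membered ring in which sulfur and nitrogen are joined to each other. Its ring runs S8, N3, C1, C6, C4 and back to S8, with the ortho-fluorophenyl ring on C1, the varied group on C6 and the methyl group on C4.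

Both kinds of energy are computed on one set of geometries, optimised at B3LYP-D3(BJ)/def2-SVP, with the harmonic frequencies from there; the numbers compared are barriers at B3LYP-D3(BJ)/def2-SVP in the gas phase; which barrier is the lower is said only for gaps over 1.0 kcal/mol; either member's barrier starts from the separated molecules; for the free energies every molecule counts as an ideal gas at 1 atm and 298.15 K; two freely moving molecules have become one body at the saddle point, which trades translation and rotation for vibration, and the free energy counts this trade where the electronic energy does not.

The methylthio member's barrier stands at 7.5 kcal/mol and the hydroxymethyl member's at 8.2 kcal/mol in electronic energy; the gap, 0.7 kcal/mol, is too close to call.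

For the methylthio member the barrier in free energy is 20.8 kcal/mol, for the hydroxymethyl member it is 22.9 kcal/mol; the gap is 2.1 kcal/mol, and the lower barrier is the methylthio member's.

The methylthio member's barrier moves by +13.3 kcal/mol from electronic energy to free energy, the hydroxymethyl member's by +14.7 kcal/mol; the gap, the hydroxymethyl member's barrier less the methylthio member's, goes from +0.7 kcal/mol to +2.1 kcal/mol: a move of 1.4 kcal/mol.

Among 312 counted pairs that 247 reactions of the class form, barriers move by 11.5 kcal/mol in the median, gaps by 0.4 kcal/mol, each taken without its sign; in eight of ten pairs the gap moves by 1.0 kcal/mol at most; the order that is called in electronic energy, in 99 pairs, stands in free energy in 73, is turned round in none and is too close to call in 26; the count takes in this pair too.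

When a further pair of the class is taken up, the gap in electronic energy stands for the gap in free energy, give or take 1.0 kcal/mol in eight cases of ten; the barriers themselves move at least twice as far: 11.5 kcal/mol in the median against 0.4 kcal/mol; the 1.0 kcal/mol comes from the spread of the gaps' moves and says nothing of the error of the harmonic treatment.

Worked on this pair: a move of 1.4 kcal/mol, beyond the allowance of 1.0 kcal/mol; the order of the two is too close to call in electronic energy and called in free energy, with the methylthio member the lower.

How often such an estimate holds was counted on some computed cases of the class; for further cases it may hold less often.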